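What can be read off the drawing alone? The reactant `[H]/[N:4]=[C:1](\C#N)[O:6][CH2:3][CH3:5]` has one central carbon, C1, which carries three things: a cyano group, an imine nitrogen N4 with its own hydrogen, and an oxygen O6 that leads on to an ethyl group. C3 is the methylene carbon bound to O6, C5 is the methyl carbon next to it, and H5 is one of the hydrogens on C5. The products are `[CH2:5]=[CH2:3]` and `N#C[C:1]([NH2:4])=[O:6]`. To get there, N4-H5 forms, while C5-H5 breaks and C3-O6 breaks. C5-C3 rises to a double bond, O6-C1 rises to a double bond, and C1-N4 drops to a single bond. Counted round, N4, C1, O6, C3, C5 and H5 make a ring of six atoms at the transition state.

What would somebody expect who had only these structures? The forecaster reasoned that nitrogen should accept a proton better than a carbonyl oxygen would, and that the cyano group on C1 should take back part of this advantage. It reasoned that a neutral cyclic process without charge separation should still cost a good deal of energy. On the sequence, the forecaster thought that oxygen is the better leaving partner and that C3 could bear some positive character, so C3-O6 should stretch before H5 leaves C5. The transition state was expected about midway, with both breaking bonds stretched. The forecaster judged that neither a free cation nor a free anion would be viable, so the path should run in one stage with no intermediate.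

Before any number can be weighed, two conventions have to be known. For the energies, the level is B3LYP-D3(BJ)/def2-SVP in the gas phase and the energies are given in electronic energy, unless something else is named; a barrier is counted from the minimum at the reactant end of the path. For the bonds, by bond order is meant the Wiberg bond order in the IAO basis.

Where do the three bonds that form or break stand at the start of the stretch, and what has the molecule already paid there? In the calculation, at 2% of the stretch of the path in which the bonds change the electronic energy at B3LYP-D3(BJ)/def2-SVP in the gas phase is 17.5 kcal/mol above the minimum at the reactant end of the path, with N4-H5 at 1.93 Å (bond order 0.05), C5-H5 at 1.10 Å (0.90), C3-O6 at 1.53 Å (0.86).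

The next thing to look at is the top of the profile, and H5 between its two partners there. Where does the top lie? The transition state comes at 60% of the stretch of the path in which the bonds change. At this point the hydrogen and the ethyl carbon can both be inspected: at 60% of the stretch of the path in which the bonds change the electronic energy at B3LYP-D3(BJ)/def2-SVP in the gas phase is 42.8 kcal/mol above the minimum at the reactant end of the path, with N4-H5 at 1.38 Å (bond order 0.39), C5-H5 at 1.32 Å (0.48), C3-O6 at 1.97 Å (0.40).

How does that bear on the position of the saddle point? The blind forecast that the transition state would be central holds: judged by how far the bond changes have come, the transition state is central.

Do the breaking bonds change in a sequence that can be named? Two markers are at hand: C3-O6 reaches half of its change at 56% of the stretch of the path in which the bonds change, and C5-H5 reaches half of its change at 59% of that stretch. On the sequence, the blind forecast that C3-O6 would change before C5-H5 along the path stays open: the calculation does not settle it.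

Is there any stop on the way? As to the shape of the path, the forecast that the path would run in one stage holds: the path has a single stage.

How high is the climb as a whole? The path's own profile has a barrier in electronic energy above the minimum at the reactant end of the path at B3LYP-D3(BJ)/def2-SVP in the gas phase that comes to 42.8 kcal/mol. A sceptic asks for a second opinion on the same geometries, and the single-point energies yield a barrier in electronic energy above the minimum at the reactant end of the path at ωB97M-V/def2-TZVP//B3LYP-D3(BJ)/def2-SVP in the gas phase that comes to 47.2 kcal/mol. Concerning the height, the blind forecast of 42.0 kcal/mol for the barrier in electronic energy above the minimum at the reactant end of the path at B3LYP-D3(BJ)/def2-SVP in the gas phase came out 0.8 kcal/mol too low, which counts as a hit.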